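`[CH2:5]=[CH2:2].[H]/N=C(\N)[C:7](=O)[CH2:8]C`

Making C2-C7 and C5-C8 and breaking C8-C7 is what the step `[CH2:5]=[CH2:2].[H]/N=C(\N)[C:7](=O)[CH2:8]C>>[H]/N=C(\N)[C:7](=O)[CH2:2][CH2:5][CH2:8]C` demands: which atoms carry these changes, what does the product gain from them, and how high is the barrier of the step? In this step, as in every member of its class, two carbon-carbon bonds form, a carbon-carbon bond breaks and a carbon-carbon double bond becomes a single bond; the members are steps that start from two molecules, all from a public data set and recomputed here. The class takes in which changing bonds share an atom and leaves out all else in a structure; in size the members go up to 10 non-hydrogen atoms. One molecule is ethene, whose two methylene carbons, C2 and C5, share the double bond and carry two hydrogens each. The other is a ketone. Its carbonyl carbon C7 bears the oxygen and no hydrogen, and it has two carbon neighbours: an amidine carbon on one side and the methylene carbon C8 on the other. C8 carries two hydrogens and a methyl group. The amidine carbon holds an amino group and a doubly bonded nitrogen with one hydrogen. Neither molecule has a formal charge. C2-C7 forms at the carbonyl carbon, C5-C8 forms at the methylene carbon, C8-C7 breaks, and C2-C5 drops to a single bond. At the saddle point the reacting atoms C2, C5, C8 and C7 form a ring of four atoms. In the product the two ethene carbons stand between C7 and C8: C7 bears C2 in place of C8, C8 bears C5 beside its methyl group, and the ethyl group of the ketone has become a butyl group. The two barriers are taken from the separated molecules; one level serves throughout, B3LYP-D3(BJ)/def2-SVP, for geometries and harmonic frequencies too; free energies are for ideal gases at 1 atm each, 298.15 K; in this class two molecules meet at the saddle point. Three terms lead from the electronic barrier to the free energy of activation: zero-point energy, thermal enthalpy, and minus the temperature times the entropy, each as a change. This step's barrier: 65.4 kcal/mol in electronic energy, 79.5 kcal/mol in free energy; the correction is +14.1 kcal/mol. Two molecules become one unit at the saddle point, so free motion turns into vibration: the entropy term alone comes to +14.0 kcal/mol. Counted over 186 of the class's steps, the correction has a median of +13.8 kcal/mol; the middle four fifths reach from +12.2 kcal/mol to +15.2 kcal/mol; the step told here lies inside that range. An estimate for a further step of the class: its electronic barrier and 13.8 kcal/mol on top, give or take 1.6 kcal/mol; at least four counted steps in five bear that out. This step's own sum, 79.2 kcal/mol, misses the computed 79.5 kcal/mol by 0.3 kcal/mol: inside the margin.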